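On seeing `CC[NH:2][NH:5][CH2:6][CH2:1]C>>CC/[N:2]=[NH+:5]\[CH2-:6].C[CH3:1]`, the forecaster pictured a fragmentation of a dialkylhydrazine. What does the drawing itself require? C1-H2 forms, while C6-C1 and N2-H2 break, so H2 passes from N2 to C1 and ethane leaves. N5-N2 gains double-bond character, and the remaining fragment carries a formal plus on N5 and a formal minus on C6. At the transition state the reacting atoms form a ring of five atoms.

What would all this cost? The forecaster reasoned that ethane would leave with no unsaturation to help the departing electrons. It argued that the step would pay for a strong carbon-carbon bond and a nitrogen-hydrogen bond while gaining only a carbon-hydrogen bond and a nitrogen-nitrogen pi bond. It thought that the separated charges would add to the bill. The forecaster concluded that the step would be strongly endothermic. A hydrogen transfer through that ring should add to the cost again. The forecaster expected a late transition state because so uphill a step should have one. It pictured C6-C1 largely severed. It expected H2 already substantially bonded to C1, with C1-H2 close to its finished length.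

What has to be known before any of that can be weighed? The terms come first: energies are given in electronic energy at ωB97M-V/def2-TZVP//B3LYP-D3(BJ)/def2-SVP in the gas phase, unless something else is named, and a barrier is counted from the minimum at the reactant end of the path. How far apart do the two ends of the path stand? The calculation arrives at a reaction energy in electronic energy between the minima at the two ends of the path at ωB97M-V/def2-TZVP//B3LYP-D3(BJ)/def2-SVP in the gas phase that comes to 31.1 kcal/mol. And how high is the saddle point? On the geometries optimised at B3LYP-D3(BJ)/def2-SVP, the saddle point's and those of the minima on both sides, the barrier in electronic energy above the minimum at the reactant end of the path in the gas phase comes to 72.0 kcal/mol at B3LYP-D3(BJ)/def2-SVP, 78.6 kcal/mol at M06-2X/def2-TZVP and 78.8 kcal/mol at ωB97M-V/def2-TZVP. The blind forecast of 70.0 kcal/mol for the barrier in electronic energy above the minimum at the reactant end of the path at ωB97M-V/def2-TZVP//B3LYP-D3(BJ)/def2-SVP in the gas phase lies 8.8 kcal/mol under the calculated value.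

Is there an intermediate to look for? The path runs in one stage, and the saddle point has a single imaginary frequency of 1289i cm-1. Which atoms move in that mode? C1-H2 makes up 53% of the stretching of the three forming and breaking bonds in the imaginary mode, and N2-H2 makes up 47% of the stretching of the three forming and breaking bonds in the imaginary mode. C6-C1 makes up 0% of the stretching of the three forming and breaking bonds in the imaginary mode.

Now the geometry, bond by bond. What does a finished C1-H2 look like? The yardstick is C1-H2 at 1.10 Å at the product end of the path. The optimised structure has C1-H2 at 1.47 Å at the transition state. The forecast of 1.35 Å for C1-H2 is 0.12 Å shorter than the calculated value.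

And the bond that must break? Its starting value is C6-C1 at 1.54 Å at the reactant end of the path. The calculation then shows C6-C1 at 2.53 Å at the transition state. The forecast of 2.20 Å for C6-C1 is 0.33 Å shorter than the calculated value. That leaves the bond H2 must give up, where the calculation has N2-H2 at 1.02 Å at the reactant end of the path and N2-H2 at 1.25 Å at the transition state.

A second measure is worth having. By bond order is meant the Wiberg bond order in the IAO basis, by charge the IAO charge, at B3LYP-D3(BJ)/def2-SVP. The bonds to H2 and the carbon-carbon bond come to a bond order of 0.43 for C1-H2 at the transition state, a bond order of 0.36 for C6-C1 and a bond order of 0.51 for N2-H2. The remaining two bonds on the list have a bond order of 1.41 for C6-N5 and a bond order of 1.10 for N5-N2. The bond order of N2-H2 at the transition state, 0.51, is larger than that of C6-C1, 0.36.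

What of the charges where the hydrogen arrives? The receiving carbon has a charge of -0.24 e on C1 at the reactant end of the path and a charge of -0.43 e on C1 at the transition state. The travelling hydrogen has a charge of 0.21 e on H2 at the reactant end of the path and a charge of 0.17 e on H2 at the transition state.

How far has each bond come from where it began? C1-H2 has made 45% of its change in bond order; C6-C1 has made 64% of its change in bond order; N2-H2 has made 45% of its change in bond order. At the transition state, N2-H2 is less advanced than C6-C1, and on average the three forming and breaking bonds stand at 52% of their change in bond order at the transition state. The blind forecast that the transition state would be late does not hold: this is a central transition state.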